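What happens when a chlorinated five-membered ring meets an alkyne with a cyano group on it, and how high is the barrier?

Let us start from the groups on the reacting atoms, as drawn in `Cl[C:2]1=[CH:8][CH:7]=[CH:6]C1.N#C[C:1]#[CH:9]>>N#C[C:1]1=[CH:9][C@:2]2(Cl)C[C@H:6]1[CH:7]=[CH:8]2`. As drawn, from left to right, this step is a Diels-Alder reaction with an alkyne as the dienophile.

The diene is `Cl[C:2]1=[CH:8][CH:7]=[CH:6]C1`. Its five-membered ring has double bonds between C2 and C8 and between C7 and C6, with a single bond between C8 and C7. An unlabelled methylene carbon closes the ring by linking C2 and C6. The chlorine sits on C2, one end of the diene, and C2 bears no hydrogen. C6, the other end, bears one hydrogen, and the inner carbons C7 and C8 bear one hydrogen each. The methylene carbon stands next to both ends of the diene and takes part in none of the bond changes.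

The alkyne is `N#C[C:1]#[CH:9]`. Its reacting triple bond runs between C9 and C1, with a hydrogen on C9 and the cyano group on C1. The cyano group stays as drawn.

The drawing pairs the chlorine-bearing C2 with the hydrogen-bearing C9, and C6 with the cyano-bearing C1. Two bonds form, C2-C9 and C6-C1, and no bond breaks. Within the diene, C2-C8 drops to a single bond, C7-C6 drops to a single bond, and C8-C7 rises to a double bond. In the alkyne, C9-C1 drops to a double bond. At the saddle point the six reacting atoms C1, C2, C6, C7, C8 and C9 form a ring.

What is new in `N#C[C:1]1=[CH:9][C@@:2]2(Cl)[CH:8]=[CH:7][C@@H:6]1C2` is the bicyclic frame: C2 and C6 are now bridgeheads, with chlorine on C2 and hydrogen on C6, joined by three bridges: the methylene carbon, the pair C7 and C8, and the pair C1 and C9.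

Counted from the separated molecules; in this class two molecules meet at the saddle point; all at B3LYP-D3(BJ)/def2-SVP in the gas phase, the geometries and harmonic frequencies too. Vibrations keep half a quantum each even at absolute zero: the zero-point energy; its change on the way to the saddle point goes into the barrier. This reaction's barrier: 10.8 kcal/mol in electronic energy, 11.9 kcal/mol with zero-point energy; the correction is +1.1 kcal/mol. 78 reactions of the class are counted: their median correction is +1.0 kcal/mol, and four of five run from +0.6 kcal/mol to +1.2 kcal/mol. Among these reactions a correction of +1.0 kcal/mol brought the electronic barrier to the one with zero-point energy, within a margin of 0.4 kcal/mol, in at least four cases in five. 10.8 kcal/mol plus 1.0 kcal/mol makes 11.8 kcal/mol; computed: 11.9 kcal/mol; the gap, 0.1 kcal/mol, lies inside the margin.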